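The bonds to be broken and made carry their labels in the reaction as drawn: `CCOC(=O)[C:3]1=[C:5](C)[CH2:7][S:8](=O)(=O)[CH2:2]1>>CCOC(=O)[C:3]([C:5](C)=[CH2:7])=[CH2:2].O=[S:8]=O`. As drawn, from left to right, this step is a cheletropic loss of sulfur dioxide from a 3-sulfolene to a diene.

C7-S8 and C2-S8 break, and S8 leaves with its two oxygens as sulfur dioxide, `O=[S:8]=O`. C7-C5 rises to a double bond. C3-C2 rises to a double bond. C5-C3 drops to a single bond. The reactant, `CCOC(=O)[C:3]1=[C:5](C)[CH2:7][S:8](=O)(=O)[CH2:2]1`, is a five-membered ring of C3, C5, C7, S8 and C2. S8 bears two oxygens, each drawn with a double bond, and C2 and C7 are methylene carbons, each with two hydrogens. The one carbon-carbon double bond of the ring joins C3 and C5. C3 carries the ethyl ester group, attached through its carbonyl carbon, and C5 carries a methyl group. The two bonds to sulfur differ in their surroundings: C2 is attached to the ester-bearing carbon, C7 to the methyl-bearing one. The diene, `[CH2:7]=[C:5](C)[C:3](=[CH2:2])C(=O)OCC`, is a chain of four carbons in the order C2, C3, C5, C7, with a methylene end at C2 and another at C7.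

The level is B3LYP-D3(BJ)/def2-SVP throughout, and the kind of energy is electronic; a solvent model enters by single points alone, on the geometries optimised in the gas phase; a barrier is counted from the reactant at its lowest located minimum. For this step a barrier of 22.4 kcal/mol in the gas phase stands beside one of 23.7 kcal/mol in a conductor-like polarizable continuum model of toluene: a change of +1.3 kcal/mol. Looking at all 494 counted steps of this class, the barrier shifts by a median of +0.7 kcal/mol, in eight of ten steps by +0.1 kcal/mol to +1.2 kcal/mol; this step, itself counted, lies above that span. With a further step of the class in view, its barrier in the gas phase plus 0.7 kcal/mol stands for the one in the conductor-like model of toluene, in most cases within 0.6 kcal/mol, the span's greatest distance from the median; the margin takes up the spread of the shift: how near a continuum model comes to a real solvent is another matter; more than half of the median shift is margin here (0.6 kcal/mol of 0.7 kcal/mol): the direction carries to a further step, the size much less so. Carried out on this step, the rule gives 22.4 kcal/mol plus 0.7 kcal/mol, that is 23.1 kcal/mol; the calculation in the conductor-like model of toluene gives 23.7 kcal/mol; the gap, 0.6 kcal/mol, lies inside the margin; had nothing been added, 1.3 kcal/mol would lie between the two; a step past the span's end nearer the median may still be inside the margin, which goes by the longer side.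

How often such an estimate holds was counted on some computed cases of the class; for further cases it may hold less often.

On the same geometries the more reliable ωB97M-V/def2-TZVP gives this step a gas-phase barrier of 36.1 kcal/mol.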